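`CC[S@:1](=[O:2])[S:7][CH:3](C)C`

Five atoms make up the ring in which the bonds change: H3, C3, S7, S1 and O2. The reaction as drawn is `CC[S@:1](=[O:2])[S:7][CH:3](C)C>>CC[S:1][OH:2].C[C:3](C)=[S:7]`. The step drawn here, read from left to right, is a syn elimination of a thiosulfinate over five centres, giving a thiocarbonyl compound and a sulfenic acid.

Reading the reactant by its labels, S1 bears an ethyl group, is double-bonded to O2 and is singly bonded to S7. S7 in turn is joined to C3, and C3 carries two methyl groups and H3. On the product side, S1 keeps its ethyl group and its link to O2, and O2 holds the former H3. C3 keeps its two methyl groups and stands double-bonded to S7 in a separate molecule.

Three bonds are drawn as forming or breaking. H3-O2 forms, H3-C3 breaks and S7-S1 breaks. In the drawing, C3-S7 rises to a double bond and S1-O2 drops to a single bond. H3 thus passes from C3 to O2 inside the ring, and the two sulfur atoms part. Open are the place of the transition state, the height of the climb and the order in which these bonds change.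

Now the path itself. Here the level is B3LYP-D3(BJ)/def2-SVP in the gas phase, energies are told in electronic energy and a barrier is measured from the minimum at the reactant end of the path, save where something else is named. Bond orders are Wiberg bond orders in the IAO basis. The bonds to look at are H3-O2, H3-C3 and S7-S1. 2% of the way along the stretch of the path in which the bonds change, the electronic energy at B3LYP-D3(BJ)/def2-SVP in the gas phase lies 2.3 kcal/mol above the minimum at the reactant end of the path; H3-O2 measures 1.83 Å (bond order 0.08), H3-C3 measures 1.11 Å (0.86), S7-S1 measures 2.31 Å (0.70).

Where does the transition state lie? The transition state is reached at 51% of the stretch of the path in which the bonds change. The path runs in one stage.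

How high is the barrier at that transition state? The calculation finds a 16.8 kcal/mol barrier above the minimum at the reactant end of the path, in electronic energy at B3LYP-D3(BJ)/def2-SVP in the gas phase. Beside it stands a 28.5 kcal/mol barrier above the minimum at the reactant end of the path, in electronic energy at ωB97M-V/def2-TZVP//B3LYP-D3(BJ)/def2-SVP in the gas phase.

Do the bonds change together or one after the other? Along the path H3-O2 and S7-S1 change together.

And each bond on its own: at which point of the stretch does it reach the middle of its change? H3-O2 reaches half of its change at 50% of the stretch of the path in which the bonds change; H3-C3 reaches half of its change at 51% of that stretch; S7-S1 reaches half of its change at 52% of that stretch.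

Which has come further at the transition state, the forming bond H3-O2 or the breaking bond H3-C3? At the transition state, H3-O2 and H3-C3 are about equally far along.

How far have the three bonds come on average at the transition state, and is it early or late? Early or late is judged here by the bond orders: on average the three forming and breaking bonds have come 52% of their way at the transition state (early under 40%, late over 60%), which makes it central; the place on the way, in per cent of the stretch, is a second measure.

On the descent from the transition state, the atoms to watch are H3, O2 and S7. 74% of the way along the stretch of the path in which the bonds change, the electronic energy at B3LYP-D3(BJ)/def2-SVP in the gas phase lies 9.6 kcal/mol above the minimum at the reactant end of the path; H3-O2 measures 1.00 Å (bond order 0.77), H3-C3 measures 1.82 Å (0.10), S7-S1 measures 2.74 Å (0.18). From the point at 74% of that stretch the energy has 8.0 kcal/mol yet to fall to the minimum at the product end of the path. The step has a reaction energy that comes to 1.6 kcal/mol between the minima at the two ends of the path, in electronic energy at B3LYP-D3(BJ)/def2-SVP in the gas phase. A basis as small as def2-SVP describes oxidised sulfur poorly. On the same geometries the more reliable ωB97M-V/def2-TZVP gives this step a reaction energy of +9.9 kcal/mol.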